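Start with the substituents in `C[C:1]#[N+:5][S-:8].CC(=O)O[C:3]1=[CH:7]CCC1>>CC(=O)O[C@@:3]12CCC[C@@H:7]1[C:1](C)=[N:5][S:8]2`: a methyl group on C1, an acetoxy group bound through its oxygen to C3, one hydrogen on C7, and S8 as a terminal atom attached to N5. The step drawn here, read from left to right, is a 1,3-dipolar cycloaddition of a nitrile sulfide to an alkene.

The nitrile sulfide is `C[C:1]#[N+:5][S-:8]`. Read along its chain: methyl carbon, C1, N5, S8. C1 and N5 share a triple bond, N5 carries the formal plus charge and S8 the formal minus charge. Nitrogen and sulfur are joined by a single bond, and it is drawn single on both sides of the arrow.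

The alkene is `CC(=O)O[C:3]1=[CH:7]CCC1`. Its ring has five members: C3, C7 and three methylene groups. The double bond C7-C3 lies inside that ring. C3 has no hydrogen; besides C7 it carries the acetoxy oxygen and a ring methylene. C7 carries one hydrogen and the ring methylene at the other end of the chain. The carbonyl of the acetoxy group and the three methylene groups stay as drawn.

Two bonds form. C1-C7 forms between the methyl-bearing carbon and the hydrogen-bearing alkene carbon. S8-C3 forms between the sulfur and the acetoxy-bearing carbon. C7-C3 drops to a single bond, and C1-N5 drops from a triple to a double bond.

New in `CC(=O)O[C@@:3]12CCC[C@@H:7]1[C:1](C)=[N:5][S:8]2` is a five-membered ring of C3, C7, C1, N5 and S8, which shares the C7-C3 bond with the original carbocycle. C3 now bears sulfur and the acetoxy oxygen on one carbon, C7 bears its hydrogen and C1, and both are drawn as stereocentres. The formal charges are gone.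

B3LYP-D3(BJ)/def2-SVP, gas phase, for energies, geometries and harmonic frequencies alike; in this class two molecules meet at the saddle point, and both barriers count from the separated molecules. Zero-point energy is what a molecule's vibrations keep at absolute zero; a barrier takes in its change from starting point to saddle point. In electronic energy 6.8 kcal/mol, with zero-point energy 7.7 kcal/mol: this reaction's correction comes to +0.9 kcal/mol. In the 491 reactions counted for this class the median correction is +1.0 kcal/mol, four in five from +0.7 kcal/mol to +1.3 kcal/mol. Among these reactions a correction of +1.0 kcal/mol brought the electronic barrier to the one with zero-point energy, within a margin of 0.3 kcal/mol, in at least four cases in five. Here: 6.8 kcal/mol plus 1.0 kcal/mol makes 7.8 kcal/mol, against 7.7 kcal/mol computed: 0.1 kcal/mol apart, inside the margin.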